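`C[C:6][O:3]C.COC[SiH3:4]`

You have three bonds to watch here: C6-Si4 and C6-H4 have to be made, and Si4-H4 has to be broken. Where do these atoms stand? Here is the reaction as drawn, with its labels: `C[C:6][O:3]C.COC[SiH3:4]>>COC[SiH2:4][C@@H:6](C)[O:3]C`. As drawn, from left to right, this step is an insertion of a singlet carbene into the Si-H bond of a hydrosilane.

What are the two molecules on the reactant side? The carbene `C[C:6][O:3]C` has C6 as its divalent carbon, and C6 carries a methyl group and the methoxy oxygen O3. The other reactant, `COC[SiH3:4]`, is a silane: Si4 carries three hydrogens, H4 among them, and a methoxymethyl group. And on the product side? You find one molecule, `COC[SiH2:4][C@@H:6](C)[O:3]C`. Look at Si4 there: it has two hydrogens, the methoxymethyl group and the new bond to C6. H4 passes from Si4 to C6. C6 has four different neighbours, Si4, the former H4, O3 and the methyl carbon, and the drawing gives it a defined configuration.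

The two levels differ in how the energy is computed, not in the structures: the geometries are those of B3LYP-D3(BJ)/def2-SVP; each reaction energy is taken between the separate, relaxed molecules of the two sides; the comparison is of electronic energies in the gas phase. For this step the calculation gives a reaction energy of -60.2 kcal/mol at B3LYP/def2-SVP and of -66.6 kcal/mol at B3LYP-D3(BJ)/def2-SVP; that is a shift of -6.4 kcal/mol. Over 39 counted steps of this class, the median shift is -6.7 kcal/mol and eight of ten fall between -8.3 kcal/mol and -5.0 kcal/mol; this step, one of those counted, lies inside that span. For a further step of this class, the estimate of the reaction energy at B3LYP-D3(BJ)/def2-SVP is the value at B3LYP/def2-SVP less 6.7 kcal/mol, give or take 1.7 kcal/mol, that span's farthest reach from its median; what the margin covers is the shift's spread among the counted steps, not the error of either level. Applied to this step, the rule turns -60.2 kcal/mol into -66.9 kcal/mol (less 6.7 kcal/mol), where B3LYP-D3(BJ)/def2-SVP gives -66.6 kcal/mol; the difference, 0.3 kcal/mol, is inside the margin.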